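Exam question: in the step `[H]/N=[C:7](/C)[O:8]C.C[CH2:9]C>>[H]/N=[C:7](/C)[CH:9](C)C.C[OH:8]`, which bonds change between which atoms, and what margin does a further step of its class call for?

The bonds change in a ring of four atoms at the saddle point: C7, O8, H9 and C9. This step is classed by the bonds that change in it: a carbon-carbon bond forms, a hydrogen-oxygen bond forms, a carbon-hydrogen bond breaks and a carbon-oxygen bond breaks; the other members are steps that start from two molecules, taken from a public data set and computed anew, that share this pattern. Membership goes by the changing bonds and by which of them share an atom, not by what else the molecules bear; the largest member has 10 non-hydrogen atoms.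

One molecule is methyl acetimidate, `[H]/N=[C:7](/C)[O:8]C`. Its C7 carries a methyl group, a double bond to a nitrogen that bears one hydrogen, and a single bond to O8, and O8 carries a second methyl group. The other molecule is propane, `C[CH2:9]C`. Its central carbon C9 bears two methyl groups and two hydrogens, and H9 is one of these hydrogens. Two bonds break: C7-O8 is lost from the imidate, and C9-H9 is lost from propane. Two bonds form: C9-C7 forms between the two carbons, and H9-O8 forms between the hydrogen and the oxygen. The new bond at C7 gives `[H]/N=[C:7](/C)[CH:9](C)C`, where C7 bears C9 in place of O8, and C9 bears two methyl groups and one hydrogen. The new bond at O8 gives methanol, `C[OH:8]`, where O8 bears its methyl group and the former H9.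

B3LYP-D3(BJ)/def2-SVP, gas phase, for energies, geometries and harmonic frequencies alike; in this class two molecules meet at the saddle point, and both barriers count from the separated molecules. The energy that vibrations keep at absolute zero, the zero-point energy, differs between starting point and saddle point: that difference is added to the electronic barrier. This step has an electronic barrier of 79.5 kcal/mol; with zero-point energy it stands at 75.1 kcal/mol: a correction of -4.4 kcal/mol. 71 steps of the class are counted: their median correction is -3.0 kcal/mol, and four of five run from -4.0 kcal/mol to -2.1 kcal/mol; this step's correction lies under that range. An estimate for a further step of the class: its electronic barrier with 3.0 kcal/mol taken off, give or take 1.0 kcal/mol; at least four counted steps in five bear that out. On this step the rule predicts 76.5 kcal/mol, the calculation finds 75.1 kcal/mol, 1.4 kcal/mol away, outside the margin.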